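Bonds to make and break in `Clc1ccc(C[C:1]#[CH:3])cc1.C[BH:8]C>>C[B:8](C)[C:1](Cc1ccc(Cl)cc1)=[CH2:3]`: C1-B8 and C3-H8 form, and B8-H8 breaks. As drawn, from left to right, this step is a hydroboration of an alkyne by a free monomeric borane, boron and hydrogen adding to one side over four centres. Partner A is `[CH:3]#[C:1]Cc1ccc(Cl)cc1`, which bears C1 and C3, and partner B is `C[BH:8]C`, which bears B8 and H8.

C1 is the inner alkyne carbon and carries the methylene group that links it to the chlorinated benzene ring; C3 is the terminal carbon. B8 carries two methyl groups besides H8. The bond C1-C3 is drawn triple on the left and double on the right. Four atoms have to be followed, then: boron has to reach C1, and H8 has to pass from B8 to C3.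

Three things stay open from the drawing. Do the new bonds grow in one passage, or does an intermediate lie between the partners and the product? Which of them comes first? And which partner supplies the electrons? The path has a single stage.

What does the saddle point look like? The optimised structure has C1-B8 at 1.78 Å and C3-H8 at 1.84 Å and B8-H8 at 1.25 Å at the transition state. For comparison, the path closes with a C1-B8 distance of 1.58 Å at the product end of the path and a C3-H8 distance of 1.09 Å. The bond that has to break stands at a B8-H8 distance of 1.21 Å at the reactant end of the path.

Lengths alone leave open how much of each bond exists at that point. By bond order is meant the Wiberg bond order in the IAO basis, by charge the IAO charge, at B3LYP-D3(BJ)/def2-SVP. How far, in those terms, has each bond come? C1-B8 has covered 49% of the way to its product bond order at the transition state, and C3-H8 has covered 13% of the way to its product bond order. B8-H8 has covered 22% of the way to its product bond order. At the transition state, C1-B8 is further along than C3-H8, and at the transition state, C1-B8 is further along than B8-H8.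

Which of the two new bonds changes first along the path? Along the path C1-B8 changes before C3-H8. Where does that leave the saddle point between the two ends? On average the three forming and breaking bonds stand at 28% of their change in bond order at the transition state, and the saddle point is early.

Now the electrons. The orbital energies offer a lead: the gap from the HOMO of partner A to the LUMO of partner B at B3LYP-D3(BJ)/def2-SVP, 6.0 eV, is smaller than the gap from the HOMO of partner B to the LUMO of partner A at B3LYP-D3(BJ)/def2-SVP, 7.6 eV. Is that the direction the charge really takes? Partner A has given up 0.23 e of charge at the transition state, and partner B has taken up 0.23 e of charge at the transition state. What does boron itself show? The path starts with B8 with a charge of 0.20 e at the reactant end of the path and then shows B8 with a charge of 0.02 e at the transition state.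

That leaves the cost. How high is the climb, and where does the step end? The setting, unless another is named: electronic energy, M06-2X/def2-TZVP//B3LYP-D3(BJ)/def2-SVP, the gas phase, with a barrier measured from the complex of the two partners. The calculation gives a 6.7 kcal/mol barrier at M06-2X/def2-TZVP//B3LYP-D3(BJ)/def2-SVP in the gas phase, in electronic energy, above the complex of the two partners. The step then ends with a -43.5 kcal/mol reaction energy at M06-2X/def2-TZVP//B3LYP-D3(BJ)/def2-SVP in the gas phase, in electronic energy, between the minima at the two ends of the path.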